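Exam question: how far along its path do the changing bonds of the step below stand at the saddle point, and how does that compare with other steps of its class?

The path starts at its reactant end, where no bond has yet begun to change: `[BH3-:4][NH3+:6].N#Cc1cccc([C:1](C(F)F)=[O:3])c1>>[BH2:4][NH2:6].N#Cc1cccc([C@H:1](C(F)F)[OH:3])c1`. On the left stand two molecules. One is ammonia borane, `[BH3-:4][NH3+:6]`, in which a single bond joins B4 to N6. B4 carries a formal negative charge and three hydrogens, H4 among them. N6 carries a formal positive charge and three hydrogens, H6 among them. The other molecule is the ketone `N#Cc1cccc([C:1](=[O:3])C(F)F)c1`, whose carbonyl group joins C1 to O3 by a double bond. On the right stand aminoborane, `BN`, and the secondary alcohol `N#Cc1cccc([C@@H](O)C(F)F)c1`.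

The step drawn here, read from left to right, is a transfer of two hydrogens from an amine borane to a carbonyl group.

Reading the labels across the arrow gives the account of the step. H4 starts on boron and ends on carbon, while H6 starts on nitrogen and ends on oxygen. Two bonds form, H4-C1 and H6-O3. Two bonds break, B4-H4 and H6-N6. C1-O3 drops to a single bond. B4-N6 is drawn as a single bond on both sides of the arrow, and the formal charges on B4 and N6 are absent on the right. The two hydrogens thus start on neighbouring atoms and end on neighbouring atoms, all in the same step.

The reacting atoms carry quite different neighbours. Besides O3, C1 bears a difluoromethyl group and a six-membered benzene ring. The carbon of the difluoromethyl group carries two fluorine atoms and one hydrogen. The ring carries a cyano group meta to C1. O3 has no substituent in the ketone and ends with the former H6 as its only hydrogen. B4 and N6 each keep two hydrogens and carry no other group. In the alcohol, C1 holds four different substituents, the former H4, O3, the difluoromethyl group and the ring, and the product is drawn as one configuration at that centre.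

Counted from the complex of the two partners, the energies are electronic, at B3LYP-D3(BJ)/def2-SVP in the gas phase; how far a bond has come is measured by the share made of its change in Wiberg bond order from end to end of the path. The step has a barrier of 5.6 kcal/mol and a reaction energy of -22.3 kcal/mol. The saddle point in numbers: H6-O3 1.45 Å (bond order 0.23), H4-C1 1.42 Å (bond order 0.39), H6-N6 1.11 Å (bond order 0.66) and B4-H4 1.36 Å (bond order 0.53). The 148 steps of its class, computed alike, have a median of 38% for how far the four forming and breaking bonds have come at the saddle point, and eight of ten lie between 34% and 40%; here it is 34% on the mean: this step lies at the lower edge of that span, within a point of its end. Halved at the median of their reaction energies, -16.1 kcal/mol, these steps show a median of 37% at the saddle points of the more downhill half and of 39% in the other half: in this class the bonds have come less far at the saddle points of the more downhill steps; this step is of the more downhill half. Three classes computed alike, in the order of their median reaction energies, each with that median and with the median of how far the bonds have come at its saddle points: a 1,3-dipolar cycloaddition of an azomethine ylide to an alkyne, 123 steps: -67.2 kcal/mol, 21%; this step's class, 148 steps: -16.1 kcal/mol, 38%; a retro-hetero-Diels-Alder loss of carbon dioxide from a 3,6-dihydro-2-pyranone to a diene, 482 steps: -0.4 kcal/mol, 53%. Within 4 points of the median of this step's class: there lie eight of ten or more of its steps, and so much a next step of the class has to allow for; less far the more downhill that next step is.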